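In `O=C[O:4][CH2:3][CH3:1]` the carbon C3 carries four neighbours: the methyl carbon C1, the hydrogen H3, a further hydrogen, and the oxygen O4. On its other side O4 bears a formyl group. The step written as `O=C[O:4][CH2:3][CH3:1]>>O=C[O+:4]=[CH-:3].[CH4:1]` takes the ethyl group apart. C1-C3 breaks, C3-H3 breaks, and C1-H3 forms. The methyl group therefore departs with H3 as methane, `[CH4:1]`, and C3 stays behind with one hydrogen and O4 as its only partners, drawn with separated charges in `[CH-:3]=[O+:4]C=O`. The three reacting atoms C1, C3 and H3 make up a ring of three atoms in the transition state.

What would one expect from these structures alone? The forecaster reasoned that the lone pair on O4 would help the two-coordinate C3, and that the formyl group would weaken this help. The forecaster argued that the reverse step, the insertion of the carbene carbon into a carbon-hydrogen bond of methane, should cost next to nothing. The forward barrier was therefore expected to lie just above the energy of the products, which the forecaster judged from a rough count of bonds lost and gained. On the same grounds the transition state was expected to look like the products and to be late. For the sequence, the forecaster pictured the insertion as reaching the hydrogen through a three-centre arrangement, with the carbon-carbon bond expected to close at the end. Read backwards, C1-C3 should then change before C3-H3, and the forecaster concluded that the path would run in two stages through its one transition state.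

Two conventions apply along the path. For the energies, what follows is electronic energy at B3LYP-D3(BJ)/def2-SVP in the gas phase wherever nothing else is named, with each barrier counted from the minimum at the reactant end of the path. For the bonds, the bond orders are of Wiberg's kind, in the IAO basis.

The place to look on the reactant side of the summit is the triangle of C1, C3 and H3: 24% into the stretch of the path in which the bonds change, the energy at B3LYP-D3(BJ)/def2-SVP stands at 91.2 kcal/mol; C1-H3 is 1.48 Å long (bond order 0.23), C3-H3 is 1.17 Å long (0.71), C1-C3 is 2.22 Å long (0.70). The top of the path at this level is a barrier of 93.6 kcal/mol in electronic energy above the minimum at the reactant end of the path at B3LYP-D3(BJ)/def2-SVP in the gas phase, and a single-point energy on the same geometry gives a barrier of 95.8 kcal/mol in electronic energy above the minimum at the reactant end of the path at ωB97M-V/def2-TZVP//B3LYP-D3(BJ)/def2-SVP in the gas phase. On the height: the blind forecast of 82.0 kcal/mol for the barrier in electronic energy above the minimum at the reactant end of the path at B3LYP-D3(BJ)/def2-SVP in the gas phase came out 11.6 kcal/mol too low.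

Where does the summit stand within the bond changes? At this level the transition state comes at 34% of the stretch of the path in which the bonds change. On its character: the blind forecast that the transition state would be late does not hold: this is a central transition state.

How are the bond changes spread over the path? For the two breaking bonds, C1-C3 reaches half of its change at 33% of the stretch of the path in which the bonds change, and C3-H3 reaches half of its change at 35% of that stretch. On the sequence: the blind forecast that C1-C3 would change before C3-H3 along the path stays open: the calculation does not settle it. On the number of stages: the forecast that the path would run in two stages does not hold: the path runs in one stage.

What remains is the product end, where methane and the fragment holding C3 and O4 are to be inspected as separate pieces: 99% into the stretch of the path in which the bonds change, the energy at B3LYP-D3(BJ)/def2-SVP stands at 87.4 kcal/mol; C1-H3 is 1.10 Å long (bond order 0.91), C3-H3 is 2.00 Å long (0.07), C1-C3 is 2.83 Å long (0.07). On the reverse step: at this level, and counted from this point, the insertion costs more than the forecast of next to nothing.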